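Start with the groups that sit on or next to the reacting atoms, and keep the drawing in front of you: `C1CC([C@@H]2C[C@@H:6]3[CH:2]=[N:5][C@H:4]2[N:1]=[N:8]3)C1>>C1CC([C@@H]2C[CH:6]=[CH:2][N:5]=[CH:4]2)C1.[N:8]#[N:1]`. The step drawn here, read from left to right, is a retro-Diels-Alder loss of dinitrogen from the bridged adduct of an azine and an alkene or allene. A cyclobutyl group stands on the ring carbon next to C4, and a methylene group stands next to C6; C4 and C6 each carry one hydrogen. What is the molecule on the left? It is bicyclic, with C4 and C6 as its bridgeheads. Three two-atom bridges link them: N1 and N8, then C2 and N5, then the methylene carbon and the carbon with the cyclobutyl group. Each ring of this bicyclic core has six members. What stands on the right? Two molecules: dinitrogen, and a six-membered ring with one nitrogen atom and the cyclobutyl group on it. N8 and N1 make up the dinitrogen, and N5 is the ring nitrogen. Which bonds are gone? C6-N8 breaks and N1-C4 breaks. Which bonds are new? No pair of atoms that stands apart on the left is joined on the right, and the new bonds are new in order: C6-C2 rises to a double bond, and C4-N5 rises to a double bond. N5-C2 drops to a single bond, and N8-N1 rises to a triple bond. C4 and C6 are drawn as stereocentres on the left and carry no stereo mark on the right, where the carbon with the cyclobutyl group is the one stereocentre. Throughout this class one molecule becomes two; everything here is at B3LYP-D3(BJ)/def2-SVP in the gas phase, the geometries and harmonic frequencies too; each reaction energy is the difference between the separate, relaxed molecules of the two sides: what the product side has, less what the reactant side has. The electronic reaction energy of this step, -29.4 kcal/mol, becomes -34.0 kcal/mol with zero-point energy: the correction amounts to -4.6 kcal/mol. Zero-point energy is what vibrations hold even at absolute zero; two molecules made from one have fewer vibrations together than the one had. Over all 8,144 computed steps in which one molecule becomes two, whatever their class, none larger than 24 non-hydrogen atoms, the middle one of the corrections is -3.8 kcal/mol; four in five stay between -5.0 kcal/mol and -2.4 kcal/mol; a step of an unknown class can go by this: take 3.8 kcal/mol off its electronic reaction energy, give or take 1.4 kcal/mol. Within the class, over 538 counted steps, the correction has its median at -4.1 kcal/mol; -4.4 kcal/mol to -3.8 kcal/mol holds four of five; this step lies under that range. The reaction energy with zero-point energy of a further step of this class is estimated by its electronic reaction energy less 4.1 kcal/mol, the margin being 0.3 kcal/mol, that range's farthest reach from its median; the two margins come from how far the corrections scatter; the error of the level itself is in neither. For this step the coarser estimate is -33.2 kcal/mol, the computed value -34.0 kcal/mol: 0.8 kcal/mol away, inside the coarser rule's margin of 1.4 kcal/mol. By the class's median, -29.4 kcal/mol less 4.1 kcal/mol, the estimate for this step is -33.5 kcal/mol: a gap of 0.5 kcal/mol to the computed -34.0 kcal/mol, outside the class's margin of 0.3 kcal/mol; the nearer estimate is the class's.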